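`CC(=O)[C:6]#[N+:8][N-:9]C.CO[C:1](C)=[CH2:2]`

C6-C1 and N9-C2 have to be made, and no bond has to be broken outright, in `CC(=O)[C:6]#[N+:8][N-:9]C.CO[C:1](C)=[CH2:2]>>CO[C@:1]1(C)[C:6](C(C)=O)=[N:8][N:9](C)[CH2:2]1`. As drawn, from left to right, this step is a 1,3-dipolar cycloaddition of a nitrile imine to an alkene.

Take nothing on trust and read the drawing atom by atom. In the left partner, C6 carries the acetyl group and is drawn triply bonded to N8, which bears the positive charge. N8 is joined to N9, which bears the negative charge and a methyl group. In the right partner, C1 carries a methoxy group and a methyl group and is double bonded to the methylene end, C2. Which end meets which? The labels settle it: C6 goes to C1, the carbon with the methoxy group, and N9 goes to C2. The chain C6, N8, N9 and the pair C1, C2 supply the atoms of the five-membered ring in the drawn product. On the right of the arrow C6-N8 is drawn double, C1-C2 drops to a single bond, and the formal charges are gone.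

That is all the drawing offers, and the rest stays open. How high is the barrier, where does the transition state lie, and what separates the atoms of each new bond on the way? What follows is electronic energy at B3LYP-D3(BJ)/def2-SVP in the gas phase, with each barrier counted from the complex of the two partners, wherever nothing else is named. The bond orders are of Wiberg's kind, in the IAO basis and the charges are IAO charges.

What separates C6 from C1, and N9 from C2, on the climb? 25% of the way along the stretch of the path in which the bonds change, the electronic energy at B3LYP-D3(BJ)/def2-SVP in the gas phase lies 11.8 kcal/mol above the complex of the two partners; C6-C1 measures 2.50 Å (bond order 0.17), N9-C2 measures 2.38 Å (0.19).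

Where, then, does the transition state lie? The transition state lies at 30% of the stretch of the path in which the bonds change.

How far have the bond changes come there? Judged by how far the bond changes have come at the transition state, 23% on average (under 40% early, over 60% late), the transition state is early; the per cent of the stretch says where it lies on the way, which is another measure.

And how high is that point, really? The calculation gives a barrier of 12.0 kcal/mol at B3LYP-D3(BJ)/def2-SVP in the gas phase, in electronic energy, above the complex of the two partners, beside a barrier of 15.4 kcal/mol at ωB97M-V/def2-TZVP//B3LYP-D3(BJ)/def2-SVP in the gas phase, in electronic energy, above the complex of the two partners. Along the path the bonds change in one stage.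

A sceptic looks past the barrier too: what separates C6 from C1, and N9 from C2, on the far side? 73% of the way along the stretch of the path in which the bonds change, the electronic energy at B3LYP-D3(BJ)/def2-SVP in the gas phase lies 13.0 kcal/mol below the complex of the two partners; C6-C1 measures 1.97 Å (bond order 0.71), N9-C2 measures 1.83 Å (0.78). The point at 73% of that stretch is not the path's end: its energy stands 46.2 kcal/mol above the minimum at the product end of the path. The calculation puts the whole step at a reaction energy of -59.2 kcal/mol at B3LYP-D3(BJ)/def2-SVP in the gas phase, in electronic energy, between the minima at the two ends of the path.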